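`Clc1ccc(/[CH:4]=[S+:6]/[O-:3])cc1.[CH:1]#[CH:9]`

Look at the ring of five atoms in which the bonds change: C4, S6 and O3 come from one molecule, C1 and C9 from the other. Here is the step as drawn: `Clc1ccc(/[CH:4]=[S+:6]/[O-:3])cc1.[CH:1]#[CH:9]>>Clc1ccc([C@@H:4]2[S:6][O:3][CH:9]=[CH:1]2)cc1`. What can you read off it? On the left, C4 carries the chlorinated benzene ring and a double bond to S6, while S6 bears a positive formal charge and O3 a negative one. The other partner is just two carbons, C1 and C9, joined by a triple bond. On the right, C4-C1 is a new bond and O3-C9 is a new bond. C4-S6 drops to a single bond, and C1-C9 drops to a double bond.

The step drawn here, read from left to right, is a 1,3-dipolar cycloaddition of a sulfine (a thiocarbonyl oxide) to an alkyne.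

How high is the climb to the saddle point? And when you say "the barrier", which number do you mean? You need a convention before you can answer: energies are given in electronic energy at ωB97M-V/def2-TZVP//B3LYP-D3(BJ)/def2-SVP in the gas phase, unless something else is named, and a barrier is counted from the separated molecules.

Start with the bare electronic energy. For this saddle point the calculation finds a barrier in electronic energy above the separated molecules at ωB97M-V/def2-TZVP//B3LYP-D3(BJ)/def2-SVP in the gas phase that comes to 19.2 kcal/mol.

Now let the molecules vibrate. Zero-point energy is the vibrational energy that a molecule keeps even in its lowest vibrational state. With that term included, the step has a barrier in electronic energy with zero-point energy above the separated molecules at ωB97M-V/def2-TZVP//B3LYP-D3(BJ)/def2-SVP in the gas phase that comes to 20.4 kcal/mol. Going from electronic energy to electronic energy with zero-point energy at B3LYP-D3(BJ)/def2-SVP in the gas phase raises the barrier, counted from the separated molecules, by 1.3 kcal/mol.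

What happens when you go on to enthalpy? The step now shows a barrier in enthalpy above the separated molecules at ωB97M-V/def2-TZVP//B3LYP-D3(BJ)/def2-SVP in the gas phase that comes to 19.4 kcal/mol. Going from electronic energy to enthalpy at B3LYP-D3(BJ)/def2-SVP in the gas phase moves the barrier, counted from the separated molecules, by 0.3 kcal/mol, which counts as about the same.

And what does free energy do to the climb? Here the step carries a barrier in free energy (harmonic, 1 atm) above the separated molecules at ωB97M-V/def2-TZVP//B3LYP-D3(BJ)/def2-SVP in the gas phase that comes to 31.1 kcal/mol. Going from electronic energy to free energy (harmonic, 1 atm) at B3LYP-D3(BJ)/def2-SVP in the gas phase raises the barrier, counted from the separated molecules, by 11.9 kcal/mol.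

What about the low modes? Handle them after Grimme and you read a barrier in free energy (low modes after Grimme, 1 atm) above the separated molecules at ωB97M-V/def2-TZVP//B3LYP-D3(BJ)/def2-SVP in the gas phase that comes to 31.1 kcal/mol.

One choice remains, the standard state. Switch the harmonic free energy to the other standard state and you arrive at a barrier in free energy (harmonic, 1 M) above the separated molecules at ωB97M-V/def2-TZVP//B3LYP-D3(BJ)/def2-SVP in the gas phase that comes to 29.2 kcal/mol. Going from electronic energy to free energy (harmonic, 1 M) at B3LYP-D3(BJ)/def2-SVP in the gas phase raises the barrier, counted from the separated molecules, by 10.0 kcal/mol. Treat the low modes after Grimme once again, and the same switch brings you to a barrier in free energy (low modes after Grimme, 1 M) above the separated molecules at ωB97M-V/def2-TZVP//B3LYP-D3(BJ)/def2-SVP in the gas phase that comes to 29.2 kcal/mol.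

Where does the step lead?

The path ends with a -48.7 kcal/mol reaction energy in electronic energy between the minima at the two ends of the path at ωB97M-V/def2-TZVP//B3LYP-D3(BJ)/def2-SVP in the gas phase.

The calculation also has a -56.0 kcal/mol reaction energy in electronic energy between the minima at the two ends of the path at B3LYP-D3(BJ)/def2-SVP in the gas phase.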